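`[N-:4]=[N+:8]=[O:6].CC[C:3]1=[CH:9]CCCC1`

What does changing the ethyl group on C3 to a cyanomethyl group do to the barrier when nitrous oxide adds across the ring double bond of a cyclohexene?

The alkene `CC[C:3]1=[CH:9]CCCC1` carries an ethyl group on C3, one of its two doubly bonded ring carbons, and the other one, C9, carries a hydrogen. In `N#CC[C:3]1=[CH:9]CCCC1`, a cyanomethyl group stands on C3 in its place. Nitrous oxide, `[N-:4]=[N+:8]=[O:6]`, brings the chain N4, N8 and O6, with no group on either end. The ethyl member reacts as `[N-:4]=[N+:8]=[O:6].CC[C:3]1=[CH:9]CCCC1>>CC[C@:3]12CCCC[C@H:9]1[N:4]=[N:8][O:6]2`. In this reaction O6-C3 forms and N4-C9 forms, while C3-C9 drops to a single bond and O6-N8 drops to a single bond. The product keeps the six-membered ring and adds a ring of five atoms: C3, C9, N4, N8 and O6. The one change sits on an atom that forms a new bond, and both groups reach C3 through a methylene. Beyond that methylene, the ethyl group ends in a methyl group and the cyanomethyl group in a cyano group.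

From the structures one would expect electrons to flow from the alkene into the nitrous oxide. The forecaster reasoned that an ethyl group would help the alkene give up electron density. The cyano group should pull on the alkene through the methylene, and that pull should make the alkene a poorer nucleophile. The forecaster expected the methylene to attenuate the pull and leave it real. The forecaster expected the ethyl member to have the lower barrier, and it guessed a figure for the gap.

What follows is electronic energy at ωB97M-V/def2-TZVP on geometries from B3LYP-D3(BJ)/def2-SVP in the gas phase, with each barrier counted from the separated molecules, wherever nothing else is named. As to the order of the two members, the blind forecast that the ethyl member would have the lower barrier holds: the barrier in electronic energy above the separated molecules at ωB97M-V/def2-TZVP//B3LYP-D3(BJ)/def2-SVP in the gas phase for the ethyl member, 28.7 kcal/mol, is lower than that for the cyanomethyl member, 30.2 kcal/mol. The blind forecast of 1.5 kcal/mol for the gap by which the ethyl member would lie below the other, both barriers taken in electronic energy above the separated molecules at ωB97M-V/def2-TZVP//B3LYP-D3(BJ)/def2-SVP in the gas phase, came out exactly right, which counts as a hit. Stated member against member, the barrier in electronic energy above the separated molecules at ωB97M-V/def2-TZVP//B3LYP-D3(BJ)/def2-SVP in the gas phase of the ethyl member lies 1.5 kcal/mol below that of the cyanomethyl member.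

Now the two transition states. The varied group stands on C3. The bond to ask about next is O6-C3, and then N4-C9 at the other alkene carbon. Bond orders are Wiberg bond orders in the IAO basis and charges are IAO charges, at B3LYP-D3(BJ)/def2-SVP. For these two bonds and the atoms at their ends, the two members are about the same in the O6-C3 distance, the N4-C9 distance, the charge on O6, the charge on N4, the charge on C3 and the charge on C9, all at the transition state. On the position of the saddle point along the path, the transition state is central in both members. At the far end of the step, the reaction energy in electronic energy between the separate, relaxed molecules of the two sides at ωB97M-V/def2-TZVP//B3LYP-D3(BJ)/def2-SVP in the gas phase for the cyanomethyl member, -13.2 kcal/mol, and that for the ethyl member, -13.7 kcal/mol, are about the same. For a second pair of barriers, the barrier in electronic energy above the separated molecules at B3LYP-D3(BJ)/def2-SVP in the gas phase for the ethyl member, 23.2 kcal/mol, is lower than that for the cyanomethyl member, 24.7 kcal/mol.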